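`C=C/[CH:4]=[N+:5](/C)[O-:9].FC(F)(F)[C:1]#[N:8]>>C=C[C@@H:4]1[N:5](C)[O:9][C:1](C(F)(F)F)=[N:8]1`

`C=C/[CH:4]=[N+:5](/C)[O-:9].c1coc([C:1]#[N:8])n1>>C=C[C@@H:4]1[N:5](C)[O:9][C:1](c2ncco2)=[N:8]1`

As drawn, from left to right, either reaction is a 1,3-dipolar cycloaddition of a nitrone to a cyano group.

Both reactions start from the same nitrone. Its C4 carries a hydrogen and a vinyl group and is double-bonded to N5; N5 bears a methyl group and a formal positive charge, and O9, bonded to N5, bears the formal negative charge. The partner in each case is a nitrile, whose cyano group has C1 triple-bonded to N8. In the trifluoromethyl member and the oxazol-2-yl member alike, two bonds form: C4-N8 and O9-C1. C4-N5 drops to a single bond, and N8-C1 goes from a triple bond to a double bond. No bond breaks as drawn. The one group that changes sits on C1, an atom that gains a bond. In the trifluoromethyl member it is a carbon with three fluorines, bonded to C1. In the oxazol-2-yl member it is a five-membered ring of three carbons, one oxygen and one nitrogen, bonded to C1 through the ring carbon between that oxygen and that nitrogen. Each product is a five-membered ring running C4, N5, O9, C1, N8, with a double bond between C1 and N8. The vinyl group stays on C4, the methyl group on N5, and the changed group on C1, outside the new ring.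

Gaps of 1.0 kcal/mol or less are left uncalled; either member's barrier starts from the separated molecules; every barrier below is computed at B3LYP-D3(BJ)/def2-SVP in the gas phase; both kinds of energy are computed on one set of geometries, optimised at B3LYP-D3(BJ)/def2-SVP, with the harmonic frequencies from there; 298.15 K and 1 atm, ideal gas, are the conditions of the free energies; two freely moving molecules have become one body at the saddle point, which trades translation and rotation for vibration, and the free energy counts this trade where the electronic energy does not.

The barriers in electronic energy are 5.5 kcal/mol for the trifluoromethyl member and 11.6 kcal/mol for the oxazol-2-yl member, a gap of 6.1 kcal/mol with the trifluoromethyl member as the lower.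

In free energy one finds a barrier of 19.0 kcal/mol for the trifluoromethyl member and of 25.2 kcal/mol for the oxazol-2-yl member; the trifluoromethyl member's is the lower by 6.2 kcal/mol.

The trifluoromethyl member's barrier moves by +13.5 kcal/mol from electronic energy to free energy, the oxazol-2-yl member's by +13.6 kcal/mol; the gap, the oxazol-2-yl member's barrier less the trifluoromethyl member's, goes from +6.1 kcal/mol to +6.2 kcal/mol: a move of 0.1 kcal/mol.

For the 36 pairs counted in this class, which 31 reactions make up, a gap moves by 0.3 kcal/mol in the median where a barrier moves by 14.0 kcal/mol (sizes alone), and by 0.6 kcal/mol or less in eight pairs of ten; counted over the 26 pairs whose gap is called in electronic energy: the same order in free energy in 25, the other order in none, too close to call in 1; the count takes in this pair too.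

When a further pair of the class is taken up, take the gap in electronic energy as the estimate of the gap in free energy, usually to within 0.6 kcal/mol; the barriers themselves move at least twice as far: 14.0 kcal/mol in the median against 0.3 kcal/mol; what is counted is what the change of the kind of energy does to a pair's gap, not the error of the harmonic treatment.

The gap of this pair moves by 0.1 kcal/mol, which lies within the 0.6 kcal/mol that covers eight cases of ten; the trifluoromethyl member has the lower barrier in electronic energy and in free energy alike: the order holds.

How often such an estimate holds was counted on some computed cases of the class; for further cases it may hold less often.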